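What the forecaster could see in this case was the drawn reaction, the bonds that change, the level, the medium and what was asked; what it could not see was any number of the calculation, whether a length, a charge or an energy. The reaction as drawn is `CCC[C:3]#[N+:6][S-:2].C[C:1]#[C:9]C(F)(F)F>>CCC[c:3]1[n:6][s:2][c:1](C)[c:9]1C(F)(F)F`. The step drawn here, read from left to right, is a 1,3-dipolar cycloaddition of a nitrile sulfide to an alkyne. Partner A is `CCC[C:3]#[N+:6][S-:2]`, which bears S2, C3 and N6, and partner B is `C[C:1]#[C:9]C(F)(F)F`, which bears C1 and C9.

In partner A a propyl chain sits on C3, C3 is triple-bonded to N6, and N6 carries S2, with a formal positive charge on N6 and a formal negative charge on S2. In partner B, C1 and C9 share the triple bond, with a methyl group on C1 and a trifluoromethyl group on C9. The product carries a five-membered ring. The new bonds are C3-C9 and S2-C1.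

From the structures alone, the forecaster reasoned that a nitrile sulfide would be a reactive dipole of high energy. The forecaster argued that the product ring should bring a strong gain in stability, so the step should run strongly downhill. The forecaster concluded that the transition state should be early, with both forming bonds still long. The forecaster reasoned that sulfur should form longer bonds than carbon. S2-C1 was therefore expected to be the longer of the two distances. The forecaster assumed that the trifluoromethyl group would activate the alkyne and keep the electronic barrier down. Bringing two molecules together should then add a cost in free energy through lost translational and rotational freedom. The free-energy barrier was thought to be the sum of those two parts.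

The calculation can now speak to these items in turn, beginning with the shape of the path. In the calculation, the path runs in one stage.

How long are the two new bonds on that path? For the carbon-carbon bond the optimised structures offer C3-C9 at 1.45 Å at the product end of the path and C3-C9 at 2.38 Å at the transition state. The forecast of 2.25 Å for C3-C9 was 0.13 Å too short, which counts as a hit. For the sulfur-carbon bond the same structures offer S2-C1 at 1.73 Å at the product end of the path and S2-C1 at 2.71 Å at the transition state. The forecast of 2.40 Å for S2-C1 was 0.31 Å too short.

Bond orders come next, and the charges are IAO charges and the bond orders are of Wiberg's kind, in the IAO basis, at B3LYP-D3(BJ)/def2-SVP. The two forming bonds show C3-C9 with a bond order of 0.20 at the transition state and S2-C1 with a bond order of 0.23. Beside them stand C3-N6 with a bond order of 2.25 and C9-C1 with a bond order of 2.51. C3-C9 has covered 16% of the way to its product bond order, and S2-C1 has covered 19% of the way to its product bond order. The pair shows a synchronicity of 0.93 at the transition state. The two forming bonds have made 18% of their change in bond order on average at the transition state. The blind forecast that the transition state would be early holds: the saddle point is early.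

What happens to the charge in that structure? Partner A has given up 0.11 e of charge at the transition state, and partner B has taken up 0.11 e of charge at the transition state. The sulfur end of the dipole goes from -0.16 e on S2 at the reactant end of the path to 0.00 e on S2 at the transition state. The alkyne carbon that meets it goes from 0.07 e on C1 at the reactant end of the path to 0.04 e on C1 at the transition state.

Energies enter at this point, and unless something else is named, an energy here is a free energy (harmonic, 1 M) at ωB97M-V/def2-TZVP on geometries from B3LYP-D3(BJ)/def2-SVP in the gas phase, and a barrier is counted from the separated molecules. The frontier orbitals include the HOMO of partner A at -5.7 eV at B3LYP-D3(BJ)/def2-SVP and the LUMO of partner B at 0.1 eV at B3LYP-D3(BJ)/def2-SVP. The gap from the HOMO of partner A to the LUMO of partner B at B3LYP-D3(BJ)/def2-SVP, 5.7 eV, is smaller than the gap from the HOMO of partner B to the LUMO of partner A at B3LYP-D3(BJ)/def2-SVP, 8.0 eV.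

What does it cost to bend the two molecules into their shapes at the saddle point? The electronic distortion energy of partner A at B3LYP-D3(BJ)/def2-SVP in the gas phase, 10.8 kcal/mol, and that of partner B, 11.2 kcal/mol, are about the same. The 10.8 kcal/mol of electronic energy to distort partner A, the 11.2 kcal/mol of electronic energy to distort partner B and the electronic interaction energy of -18.8 kcal/mol between them add up to the barrier of 3.2 kcal/mol in electronic energy above the separated molecules at B3LYP-D3(BJ)/def2-SVP in the gas phase.

Across the whole step, from one side of the arrow to the other, the calculation arrives at a -71.3 kcal/mol reaction energy in free energy (harmonic, 1 M) between the separate, relaxed molecules of the two sides at ωB97M-V/def2-TZVP//B3LYP-D3(BJ)/def2-SVP in the gas phase.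

The remaining question is the height of the free-energy barrier. Keeping the structures of the saddle point and of the minima on both sides as B3LYP-D3(BJ)/def2-SVP gave them, the barrier in free energy (harmonic, 1 M) above the separated molecules in the gas phase is 14.4 kcal/mol at B3LYP-D3(BJ)/def2-SVP, 22.2 kcal/mol at B3LYP/6-31G(d), 17.9 kcal/mol at B3LYP-D3(BJ)/def2-TZVP, 18.5 kcal/mol at M06-2X/6-31G(d) and 19.1 kcal/mol at ωB97M-V/def2-TZVP. The blind forecast of 23.0 kcal/mol for the barrier in free energy (harmonic, 1 M) above the separated molecules at ωB97M-V/def2-TZVP//B3LYP-D3(BJ)/def2-SVP in the gas phase was 3.9 kcal/mol too high.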